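`CCOC(=O)c1c[c:8]([O:9][CH2:3][CH:7]=[CH2:5])[cH:6][cH:4][cH:2]1`

Notes for later, drawing first. C8 is a ring carbon and carries O9, and O9 carries the chain C3-C7-C5, with C3 as the methylene joined to oxygen and C5 as the methylene end of the double bond C7-C5. C6 is the neighbour of C8 on the ring and bears a hydrogen. The other neighbour of C8 is an unlabelled ring carbon with a hydrogen, and next to that comes the ring carbon with the ethyl ester group, which stands opposite C6. C2 and C4 link the ester-bearing carbon back to C6.

The step as drawn: `CCOC(=O)c1c[c:8]([O:9][CH2:3][CH:7]=[CH2:5])[cH:6][cH:4][cH:2]1>>CCOC(=O)C1=C[C:8](=[O:9])[C@H:6]([CH2:5][CH:7]=[CH2:3])[CH:4]=[CH:2]1`.

As drawn, from left to right, this step is a Claisen-type [3,3]-sigmatropic rearrangement of an allyl vinyl or allyl aryl ether, sulfide or amine.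

Comparing the two sides: C6-C5 forms and O9-C3 breaks. C8-O9 rises to a double bond, and so does C3-C7, while C7-C5 drops to a single bond. On the ring, C6-C8 and C6-C4 drop to single bonds and C4-C2 rises to a double bond. C6 keeps its hydrogen and now also carries C5, which leaves C3 as the new methylene end. The path in the calculation has a boat transition state, with six of the labelled atoms in its ring.

From the structures alone, one would expect the ester group to have only a mild influence on the reacting atoms. The forecaster reasoned that disrupting the ring would be the main cost and that the new carbonyl double bond would pay part of it back. The forecaster expected O9-C3 to be the weaker bond and to break ahead of C6-C5. The forecaster thought the transition state would be central, since the ring would have to be disrupted before the new bond was well formed. No intermediate was expected, so the path should run through one transition state in one stage.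

Now the path itself. For everything below, unless something else is named, barriers are counted from the minimum at the reactant end of the path and given in electronic energy, in the gas phase, at B3LYP-D3(BJ)/def2-SVP. Also, charges are IAO charges and bond orders are Wiberg bond orders in the IAO basis.

Look at C6-C5 and O9-C3 on the climb: at 3% of the stretch of the path in which the bonds change, the electronic energy at B3LYP-D3(BJ)/def2-SVP in the gas phase is 16.0 kcal/mol above the minimum at the reactant end of the path, with C6-C5 at 2.69 Å (bond order 0.03), O9-C3 at 1.53 Å (0.85).

Where does the transition state lie? The blind forecast that the transition state would be central holds: judged by how far the bond changes have come at the transition state, 56% on average (under 40% early, over 60% late), the transition state is central; the per cent of the stretch says where it lies on the way, which is another measure.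

How high is it? The calculation gives a barrier of 45.1 kcal/mol in electronic energy above the minimum at the reactant end of the path at ωB97M-V/def2-TZVP//B3LYP-D3(BJ)/def2-SVP in the gas phase. Beside it stands a barrier of 38.1 kcal/mol in electronic energy above the minimum at the reactant end of the path at B3LYP-D3(BJ)/def2-SVP in the gas phase. The blind forecast of 38.0 kcal/mol for the barrier in electronic energy above the minimum at the reactant end of the path at B3LYP-D3(BJ)/def2-SVP in the gas phase was 0.1 kcal/mol too low, which counts as a hit.

Do O9-C3 and C6-C5 change together or one after the other? The blind forecast that O9-C3 would change before C6-C5 along the path holds: along the path C6-C5 lags behind O9-C3. For the two bonds, O9-C3 reaches half of its change at 36% of the stretch of the path in which the bonds change, and C6-C5 reaches half of its change at 65% of that stretch. Taking the path as a whole, the blind forecast that the path would run in one stage holds: along the path the bonds change in one stage.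

Look again at C6-C5 and O9-C3: at 99% of the stretch of the path in which the bonds change, the electronic energy at B3LYP-D3(BJ)/def2-SVP in the gas phase is 24.6 kcal/mol above the minimum at the reactant end of the path, with C6-C5 at 1.67 Å (bond order 0.86), O9-C3 at 2.57 Å (0.02).

From the point at 99% of that stretch the energy has 11.2 kcal/mol yet to fall to the minimum at the product end of the path.

The step has a 13.4 kcal/mol reaction energy in electronic energy between the minima at the two ends of the path at B3LYP-D3(BJ)/def2-SVP in the gas phase.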